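`[CH:9]#[N+:3][NH-:1].CC(=O)O[CH:8]=[CH2:5]`

One hydrogen sits on C9 and one on N1, with N3 between them, while an acetoxy group sits on C8, next to the methylene end C5, in the reaction as drawn: `[CH:9]#[N+:3][NH-:1].CC(=O)O[CH:8]=[CH2:5]>>CC(=O)O[C@@H:8]1[CH:9]=[N:3][NH:1][CH2:5]1`. The step drawn here, read from left to right, is a 1,3-dipolar cycloaddition of a nitrile imine to an alkene. The nitrile imine `[CH:9]#[N+:3][NH-:1]` is a chain of three heavy atoms. C9 is joined to N3 by a triple bond, N3 carries the formal positive charge and no hydrogen, and N1, bound to N3 by a single bond, carries the formal negative charge. The alkene `CC(=O)O[CH:8]=[CH2:5]` is vinyl acetate. C8 and C5 share its double bond, C8 is attached to the ester oxygen of the acetoxy group, and C5 carries two hydrogens. Neither reactant contains a ring. Two bonds form between the molecules: C9-C8 joins the carbon end of the chain to the alkene carbon that bears the acetoxy group, and N1-C5 joins the nitrogen end of the chain to the methylene end. In the same step, C9-N3 drops to a double bond and C8-C5 drops to a single bond. At the saddle point, the reacting atoms form a ring of five atoms. The product `CC(=O)O[C@@H:8]1[CH:9]=[N:3][NH:1][CH2:5]1` contains a new five-membered ring of three carbons and two adjacent nitrogens, and it carries no formal charges. In it, C9 bears one hydrogen, N1 bears one hydrogen, and C5 bears two. C8 bears the acetoxy group, one hydrogen and two ring carbons, and is drawn with a defined configuration. Both barriers are electronic energies in the gas phase, counted from the separated molecules, on geometries from B3LYP-D3(BJ)/def2-SVP. This step's barrier is 10.8 kcal/mol at M06-2X/def2-TZVP and 10.2 kcal/mol at ωB97M-V/def2-TZVP: it moves by -0.6 kcal/mol. Eight of ten of the 173 steps of its class computed alike show a move between -1.7 kcal/mol and -0.7 kcal/mol, with a median of -1.2 kcal/mol: this step lies over the upper end of that span. For a next step of this class computed alike: add the class's median to the barrier at M06-2X/def2-TZVP and allow for 0.5 kcal/mol: in eight of ten or more of these steps the sum lay that near the barrier at ωB97M-V/def2-TZVP. For this step the sum is 9.6 kcal/mol and the barrier at ωB97M-V/def2-TZVP 10.2 kcal/mol: 0.6 kcal/mol apart, outside the allowance; without the median added the miss is 0.6 kcal/mol; this step is one of the 173 steps counted.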